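The forecaster could see two drawn structures, the list of bonds that change, and the method to be used. It could not see a single energy, length or bond order. The starting material is `N[c:6]1[n:3][c:9](O)[cH:5]o1`, a five-membered ring holding one oxygen and one nitrogen, with an amino group on C6 and a hydroxy group on C9. The product is `N[C@]12N=C(O)[C@H]1O2`. With the reacting atoms marked, the step reads `N[c:6]1o[cH:5][c:9](O)[n:3]1>>N[C@@:6]12O[C@@H:5]1[C:9](O)=[N:3]2`. C6 and C5 are the two ring carbons on either side of the ring oxygen. In the product they are joined directly, so the new bond C6-C5 closes a three-membered ring with that oxygen and a four-membered ring with N3 and C9. As drawn, no bond breaks.

The forecaster reasoned that the flat ring gives up its delocalisation in this step. It thought that both the amino and the hydroxy group feed into that delocalisation at the start. In the forecaster's view the amino group ends on a saturated bridgehead carbon, and the forecaster judged that it could no longer conjugate there. The two small fused rings were expected to cost a great deal, with no other bond made to pay for them. The forecaster concluded that the reaction would run strongly against the energy gradient. From this it inferred that the saddle point should look like the product, and that C6 and C5 would have to come close to bonding distance before the new bond gave anything back. The barrier was expected to lie beyond what heating can supply.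

Now to the optimised structures, geometry before energy. At the top of the path the reacting atoms form the four-membered ring, while C6 and C5 also form a ring of three atoms with the spectator ring oxygen, and the motion across the saddle point has a single imaginary frequency of 656i cm-1. The carbon-carbon contact that matters shows a C6-C5 distance of 1.73 Å at the transition state, and on this length the forecast of 1.80 Å for C6-C5 was 0.07 Å too long, which counts as a hit. For reference, the finished bicycle has a C6-C5 distance of 1.48 Å at the product end of the path.

How far the bonding has moved is the next question, and a convention is needed for it: the charges are IAO charges and the bond orders are of Wiberg's kind, in the IAO basis, at B3LYP-D3(BJ)/def2-SVP. The saddle point has a bond order of 0.47 for C6-C5 at the transition state. Around the four-membered ring it has a bond order of 1.11 for C9-C5, a bond order of 1.50 for C9-N3 and a bond order of 0.99 for C6-N3. As for the course of these changes, along the path the bonds change in one stage. The two carbons being joined also differ in charge. C5 carries a charge of -0.15 e on C5 at the reactant end of the path and a charge of -0.26 e on C5 at the transition state. C6 carries a charge of 0.42 e on C6 at the reactant end of the path and a charge of 0.53 e on C6 at the transition state. Counted against the finished bond, C6-C5 has covered 49% of the way to its product bond order. Regarding the place of the saddle point on the path, the blind forecast that the transition state would be late does not hold: the transition state is central.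

That leaves the energies, and for them the level is ωB97M-V/def2-TZVP//B3LYP-D3(BJ)/def2-SVP in the gas phase and the energies are given in electronic energy, unless something else is named; a barrier is counted from the minimum at the reactant end of the path. The bicyclic product comes with a reaction energy of 63.0 kcal/mol in electronic energy between the minima at the two ends of the path at ωB97M-V/def2-TZVP//B3LYP-D3(BJ)/def2-SVP in the gas phase. The climb was evaluated with three functionals on one set of geometries. The method used for the geometries itself yields a barrier in electronic energy above the minimum at the reactant end of the path at B3LYP-D3(BJ)/def2-SVP in the gas phase that comes to 76.9 kcal/mol. A second functional gives a barrier in electronic energy above the minimum at the reactant end of the path at M06-2X/def2-TZVP//B3LYP-D3(BJ)/def2-SVP in the gas phase that comes to 73.5 kcal/mol. The reference method returns a barrier in electronic energy above the minimum at the reactant end of the path at ωB97M-V/def2-TZVP//B3LYP-D3(BJ)/def2-SVP in the gas phase that comes to 72.8 kcal/mol. The blind forecast of 70.0 kcal/mol for the barrier in electronic energy above the minimum at the reactant end of the path at ωB97M-V/def2-TZVP//B3LYP-D3(BJ)/def2-SVP in the gas phase was 2.8 kcal/mol too low.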